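`CC(C)[C:6](=[O:4])/[CH:1]=[C:7](/C(F)(F)F)[O:5][SiH3:9]`

A: On the left, C6 carries an isopropyl group and a double bond to O4, and C7 carries a trifluoromethyl group and O5. The silyl group, with Si9 at its centre, sits on O5, and C1 links C6 to C7. As drawn: `CC(C)[C:6](=[O:4])/[CH:1]=[C:7](/C(F)(F)F)[O:5][SiH3:9]>>CC(C)/[C:6]([O:4][SiH3:9])=[CH:1]/[C:7](C(F)(F)F)=[O:5]`.

B: And what has moved on the right?

A: O4-Si9 forms and O5-Si9 breaks. In the drawing, C6-C1 rises to a double bond and C7-O5 rises to a double bond, while O4-C6 drops to a single bond and C1-C7 drops to a single bond.

A: The step drawn here, read from left to right, is a 1,5-shift of a silyl group between the two oxygens of a silyl enol ether of a 1,3-dicarbonyl compound.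

B: What would one expect from those structures alone?

A: The forecaster pictured silicon bound to both oxygens at once in a cyclic arrangement. It reasoned that silicon would tolerate five-coordination, and it expected a barrier below what a carbon-centred shift would cost.

B: Which way should the transition state lean?

A: The forecaster reasoned that a carbonyl at C7, next to the trifluoromethyl group, would cost energy. It expected a mildly uphill step, and that should push the transition state late.

B: And the two silicon bonds?

A: O4-Si9 was expected to change before O5-Si9, since silicon should gather in O4 while O5 still holds on. The motion should run smoothly over a single saddle, in one stage.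

B: Then let us have the calculation. What are the conventions?

A: Unless something else is named, an energy here is an electronic energy at B3LYP-D3(BJ)/def2-SVP in the gas phase, and a barrier is counted from the minimum at the reactant end of the path. By bond order is meant the Wiberg bond order in the IAO basis.

B: Where do O4-Si9 and O5-Si9 stand on the climb?

A: 25% into the stretch of the path in which the bonds change, the electronic energy at B3LYP-D3(BJ)/def2-SVP in the gas phase stands at 2.5 kcal/mol above the minimum at the reactant end of the path; O4-Si9 is 2.11 Å long (bond order 0.27), O5-Si9 is 1.79 Å long (0.61).

B: Where does the transition state lie?

A: The transition state comes at 50% of the stretch of the path in which the bonds change. The blind forecast that the transition state would be late does not hold: the two forming and breaking bonds have made 50% of their change in bond order at the transition state, on average: by that measure (under 40% early, over 60% late) it is central; where it lies on the way, in per cent of the stretch, is another measure.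

B: How high is that saddle?

A: The calculation gives a 5.8 kcal/mol barrier in electronic energy above the minimum at the reactant end of the path at ωB97M-V/def2-TZVP//B3LYP-D3(BJ)/def2-SVP in the gas phase. The path's own profile shows a 6.0 kcal/mol barrier in electronic energy above the minimum at the reactant end of the path at B3LYP-D3(BJ)/def2-SVP in the gas phase. The blind forecast of 14.0 kcal/mol for the barrier in electronic energy above the minimum at the reactant end of the path at B3LYP-D3(BJ)/def2-SVP in the gas phase lies 8.0 kcal/mol over the calculated value.

B: Do O4-Si9 and O5-Si9 change in concert or one after the other?

A: The blind forecast that O4-Si9 would change before O5-Si9 along the path stays open: the calculation does not settle it. As for the form of the path, the forecast that the path would run in one stage holds: along the path the bonds change in one stage.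

B: What of O4-Si9 and O5-Si9 beyond the saddle?

A: 99% into the stretch of the path in which the bonds change, the electronic energy at B3LYP-D3(BJ)/def2-SVP in the gas phase stands at 0.5 kcal/mol above the minimum at the reactant end of the path; O4-Si9 is 1.74 Å long (bond order 0.68), O5-Si9 is 2.39 Å long (0.14). The step as a whole has a reaction energy in electronic energy between the minima at the two ends of the path at B3LYP-D3(BJ)/def2-SVP in the gas phase that comes to 0.1 kcal/mol.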